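`C=[CH:9][NH:2][C:3](=O)[O:4]N`

Let us draw the ring in which everything happens: at the saddle point the reacting atoms N2, C3, O4 and C9 form a ring of four atoms. We start from `C=[CH:9][NH:2][C:3](=O)[O:4]N`. The vinyl carbon C9 hangs on the nitrogen N2, N2 is joined to the carbonyl carbon C3, and C3 carries the oxygen O4, which in turn bears an amino group. On the right of the board stand `O=[C:3]=[NH:2]` and `C=[CH:9][O:4]N`. Reading across the arrow, C9-O4 forms, N2-C9 breaks and C3-O4 breaks. The single bond N2-C3 rises to a double bond. In words, the vinyl group changes its partner from nitrogen to oxygen, and the carbonyl carbon leaves with the nitrogen as a molecule of its own.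

Now for what we want to know. How high is the barrier of this step? And how does that number differ when other levels evaluate the energies of the same optimised structures? Before any energy goes on the board we fix our convention: the level is B3LYP-D3(BJ)/def2-SVP in the gas phase and the energies are given in electronic energy, unless something else is named; a barrier is counted from the minimum at the reactant end of the path.

We take the levels one after another, and for the barriers of this step the outcome is that keeping the structures of the saddle point and of the minima on both sides as B3LYP-D3(BJ)/def2-SVP gave them, the barrier in electronic energy above the minimum at the reactant end of the path in the gas phase is 80.0 kcal/mol at B3LYP-D3(BJ)/def2-SVP, 80.3 kcal/mol at B3LYP/def2-SVP, 81.8 kcal/mol at M06-2X/def2-TZVP and 79.6 kcal/mol at ωB97M-V/def2-TZVP.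

The reaction energies go in the next column. At the level of the geometries the step has an 18.2 kcal/mol reaction energy in electronic energy between the minima at the two ends of the path at B3LYP-D3(BJ)/def2-SVP in the gas phase. Next in the column we write an 18.0 kcal/mol reaction energy in electronic energy between the minima at the two ends of the path at B3LYP/def2-SVP//B3LYP-D3(BJ)/def2-SVP in the gas phase. Below it comes a 17.1 kcal/mol reaction energy in electronic energy between the minima at the two ends of the path at M06-2X/def2-TZVP//B3LYP-D3(BJ)/def2-SVP in the gas phase. The column ends with a 16.7 kcal/mol reaction energy in electronic energy between the minima at the two ends of the path at ωB97M-V/def2-TZVP//B3LYP-D3(BJ)/def2-SVP in the gas phase.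

What remains are the shifts of the barrier, in the same order of levels. Set against B3LYP-D3(BJ)/def2-SVP, B3LYP/def2-SVP//B3LYP-D3(BJ)/def2-SVP moves the barrier, counted from the minimum at the reactant end of the path, by 0.3 kcal/mol, which counts as about the same, both in electronic energy in the gas phase. Set against B3LYP-D3(BJ)/def2-SVP, M06-2X/def2-TZVP//B3LYP-D3(BJ)/def2-SVP raises the barrier, counted from the minimum at the reactant end of the path, by 1.8 kcal/mol, both in electronic energy in the gas phase. Set against B3LYP-D3(BJ)/def2-SVP, ωB97M-V/def2-TZVP//B3LYP-D3(BJ)/def2-SVP moves the barrier, counted from the minimum at the reactant end of the path, by 0.5 kcal/mol, which counts as about the same, both in electronic energy in the gas phase.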